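Two bonds have to be broken in `COC(=O)[C:2]1=[C:8](c2ccc(C#N)cc2)[C@H:1]2O[C@@H:9]1[CH:6]=[CH:3]2>>COC(=O)[C:2]#[C:8]c1ccc(C#N)cc1.o1[cH:1][cH:3][cH:6][cH:9]1`, C1-C8 and C9-C2, and no new bond has to be made between atoms that start apart. Every other change is a change of order between atoms that stay joined. The reactant `COC(=O)[C:2]1=[C:8](c2ccc(C#N)cc2)[C@@H:1]2[CH:3]=[CH:6][C@H:9]1O2` is a bicycle with C1 and C9 as its bridgeheads. Three links run between them: the ring oxygen, the two-carbon link of C3 and C6, drawn with a double bond, and the two-carbon link of C2 and C8, also drawn with a double bond. C2 carries the ester group, and C8 carries a benzene ring with a cyano group in the para position. C1, C3, C6 and C9 each carry one hydrogen. Counted through the carbons alone, C1, C8, C2, C9, C6 and C3 form a six-membered ring, and the oxygen closes two five-membered rings, one through C2 and C8 and one through C3 and C6. Each of the two bonds to be broken runs from a bridgehead to the link of C2 and C8: C1-C8 ends at the carbon with the aryl ring, C9-C2 at the carbon with the ester group. Once both are cut, that link leaves as a separate molecule, and C2-C8 rises to a triple bond in the alkyne `COC(=O)C#Cc1ccc(C#N)cc1`. The oxygen stays joined to C1 and to C9, so a five-membered ring remains. In that ring C1-C3 and C6-C9 rise to double bonds and C3-C6 drops to a single bond, which gives furan, `c1ccoc1`. Every species as drawn is neutral, with no formal charge on any atom. How high is the barrier to this cleavage?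

Each number in a solvent rests on single points at the gas-phase geometries, in electronic energy at B3LYP-D3(BJ)/def2-SVP, and is set against the gas phase; the barrier is counted from the minimum at the reactant end of the path; up to 0.5 kcal/mol counts as about the same. The calculation finds a barrier of 33.5 kcal/mol in the gas phase for this step. In the conductor-like model acetonitrile raises the barrier by 0.2 kcal/mol and toluene raises it by 0.1 kcal/mol: both count as about the same as in the gas phase. In SMD acetonitrile raises the barrier by 0.4 kcal/mol and toluene raises it by 0.1 kcal/mol: both count as about the same as in the gas phase. Which of the two continuum models is used, the conductor-like one or SMD, moves the barrier by no more than 0.5 kcal/mol for either solvent. By charge is meant the IAO charge. The labelled atoms are the four ring carbons C1, C3, C6 and C9 of the furan and the two alkyne carbons C2 and C8: at them C1-C8 and C9-C2 break, C1-C3 and C6-C9 rise to double bonds, C3-C6 drops to a single bond and C2-C8 rises to a triple bond. At the transition state the labelled atoms bear about as much charge, signs aside, as at the reactant end of the path. Of every 100 steps computed alike whose labelled atoms bear about as much charge, signs aside, at the transition state, acetonitrile in the conductor-like model lowers the barrier in 48, leaves it about the same in 35 and raises it in 17: this step is one of the 35 with about the same barrier; in SMD acetonitrile leaves this step's barrier about the same. B3LYP-D3(BJ)/def2-SVP puts this step's gas-phase barrier too low: on the same geometries ωB97M-V/def2-TZVP gives 41.1 kcal/mol.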